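The reaction as drawn is `CC(=O)/[CH:6]=[N+:5](/C)[O-:9].CC/[CH:8]=[CH:2]/C=O>>CC[C@H:8]1[O:9][N:5](C)[C@H:6](C(C)=O)[C@@H:2]1C=O`. An acetyl group sits on C6, which is doubly bonded to N5. N5 carries a methyl group and a formal positive charge, and O9 on N5 carries a formal negative charge. In the other partner, C2 bears the formyl group, C8 bears the ethyl group, and C2 and C8 are joined by a double bond. Two bonds form, C6-C2 and O9-C8, while C6-N5 and C2-C8 each drop to a single bond. The product ring holds five atoms: O9, N5, C6, C2 and C8.

The step drawn here, read from left to right, is a 1,3-dipolar cycloaddition of a nitrone to an alkene.

From the structures one would expect poor electronic matching between two partners that each carry a carbonyl group. The forecaster reasoned that the acetyl group would weaken the donor role of the dipole toward an electron-poor alkene. It thought this mismatch would raise the barrier relative to a simple nitrone. It expected a transition state with O9-C8 more advanced than C6-C2 to soften that penalty somewhat. The forecaster reasoned that turning two pi bonds into two sigma bonds would make the step clearly exothermic. It expected the conjugation lost in both partners to trim that exothermicity.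

For the climb itself, energies are given in electronic energy at ωB97M-V/def2-TZVP//B3LYP-D3(BJ)/def2-SVP in the gas phase and a barrier is counted from the separated molecules, unless something else is named. The path computed for this step runs through the exo saddle point. The calculation finds a barrier of 11.9 kcal/mol at ωB97M-V/def2-TZVP//B3LYP-D3(BJ)/def2-SVP in the gas phase, in electronic energy, above the separated molecules. The blind forecast of 18.0 kcal/mol for the barrier in electronic energy above the separated molecules at ωB97M-V/def2-TZVP//B3LYP-D3(BJ)/def2-SVP in the gas phase came out 6.1 kcal/mol too high.

The same saddle point can be quoted in other kinds of energy. Zero-point energy is the first correction, with a barrier of 13.2 kcal/mol at ωB97M-V/def2-TZVP//B3LYP-D3(BJ)/def2-SVP in the gas phase, in electronic energy with zero-point energy, above the separated molecules. Enthalpy then brings a barrier of 12.7 kcal/mol at ωB97M-V/def2-TZVP//B3LYP-D3(BJ)/def2-SVP in the gas phase, in enthalpy, above the separated molecules. The free energy of activation is the gap in Gibbs free energy between the transition state and the starting state, the quantity that enters a rate constant. Here the harmonic treatment yields a barrier of 26.9 kcal/mol at ωB97M-V/def2-TZVP//B3LYP-D3(BJ)/def2-SVP in the gas phase, in free energy (harmonic, 1 atm), above the separated molecules. The treatment of the low modes is another choice, and with it the figure is a barrier of 27.3 kcal/mol at ωB97M-V/def2-TZVP//B3LYP-D3(BJ)/def2-SVP in the gas phase, in free energy (low modes after Grimme, 1 atm), above the separated molecules. The standard state is the final choice, which leaves a barrier of 25.4 kcal/mol at ωB97M-V/def2-TZVP//B3LYP-D3(BJ)/def2-SVP in the gas phase, in free energy (low modes after Grimme, 1 M), above the separated molecules.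

So far the count has run from the separated molecules. The path itself starts at a minimum, the complex of the two partners. From that zero the calculation has a barrier of 16.0 kcal/mol at ωB97M-V/def2-TZVP//B3LYP-D3(BJ)/def2-SVP in the gas phase, in electronic energy, above the complex of the two partners. The free-energy count from the same minimum stands at a barrier of 18.5 kcal/mol at ωB97M-V/def2-TZVP//B3LYP-D3(BJ)/def2-SVP in the gas phase, in free energy (low modes after Grimme, 1 M), above the complex of the two partners.

The step ends in the ring. The step has a reaction energy of -25.1 kcal/mol at ωB97M-V/def2-TZVP//B3LYP-D3(BJ)/def2-SVP in the gas phase, in electronic energy, between the minima at the two ends of the path. Its counterpart is a reaction energy of -29.6 kcal/mol at ωB97M-V/def2-TZVP//B3LYP-D3(BJ)/def2-SVP in the gas phase, in electronic energy, between the separate, relaxed molecules of the two sides. A third figure is a reaction energy of -16.9 kcal/mol at B3LYP-D3(BJ)/def2-SVP in the gas phase, in electronic energy, between the minima at the two ends of the path. The blind forecast of -21.0 kcal/mol for the reaction energy in electronic energy between the separate, relaxed molecules of the two sides at ωB97M-V/def2-TZVP//B3LYP-D3(BJ)/def2-SVP in the gas phase came out 8.6 kcal/mol too high.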